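Both paths start from the same two molecules, `COC(=O)[N:4]=[N+:1]=[N-:2]` and `CC(C)O[CH:3]=[CH2:6]`, and both end in a ring of five atoms. In the azide, N4 carries the ester group, N1 stands in the middle of the nitrogen chain and N2 is its terminal atom. In the alkene, C3 carries the isopropoxy group through oxygen, and C6 is the methylene end. Whichever way the molecules meet, the three nitrogens and the two carbons make up the ring, and two new bonds form, each between a nitrogen and a carbon. N4-N1 drops to a single bond, and C3-C6 drops to a single bond.

The paths part only over which nitrogen goes to which carbon. One pairing joins the substituted carbon to the substituted nitrogen: `COC(=O)[N:4]=[N+:1]=[N-:2].CC(C)O[CH:3]=[CH2:6]>>COC(=O)[N:4]1[N:1]=[N:2][CH2:6][C@H:3]1OC(C)C`. Here N4-C3 forms and N2-C6 forms, and the ring runs from N4 through C3 and C6 to N2. The other pairing joins the substituted carbon to the terminal nitrogen: `COC(=O)[N:4]=[N+:1]=[N-:2].CC(C)O[CH:3]=[CH2:6]>>COC(=O)[N:4]1[N:1]=[N:2][C@@H:3](OC(C)C)[CH2:6]1`. Here N4-C6 forms and N2-C3 forms, and the ring runs from N4 through C6 and C3 to N2. How high is the barrier on each path? How far has each new bond come at each transition state, and do the two bonds of a path keep pace? What energy does each ring release?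

Start with the pairing of C3 and N4. The measure of a forming bond is its bond order, and bond orders are Wiberg bond orders in the IAO basis, at B3LYP-D3(BJ)/def2-SVP. N4-C3 has covered 21% of the way to its product bond order at the transition state of the substituted carbon at substituted nitrogen path, while N2-C6 has covered 43% of the way to its product bond order. The height of this transition state comes next, and what follows is electronic energy at ωB97M-V/def2-TZVP on geometries from B3LYP-D3(BJ)/def2-SVP in the gas phase, with each barrier counted from the separated molecules, wherever nothing else is named. This path has an 8.2 kcal/mol barrier in electronic energy above the separated molecules at B3LYP-D3(BJ)/def2-SVP in the gas phase on the substituted carbon at substituted nitrogen path.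

Now the other pairing, where C3 meets N2 and C6 meets N4. N4-C6 has covered 35% of the way to its product bond order at the transition state of the substituted carbon at terminal nitrogen path, and N2-C3 has covered 35% of the way to its product bond order. This path has a 16.2 kcal/mol barrier in electronic energy above the separated molecules at B3LYP-D3(BJ)/def2-SVP in the gas phase on the substituted carbon at terminal nitrogen path.

What gap separates the two paths? From the substituted carbon at terminal nitrogen path to the substituted carbon at substituted nitrogen path the barrier in electronic energy above the separated molecules at ωB97M-V/def2-TZVP//B3LYP-D3(BJ)/def2-SVP in the gas phase goes down by 7.9 kcal/mol, from 23.8 kcal/mol to 15.9 kcal/mol. The substituted carbon at substituted nitrogen path is favoured over the substituted carbon at terminal nitrogen path, of the paths computed.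

What sets the two transition states apart? The overall progress of bond making is one question. The mean share of their change in bond order that the two forming bonds have made at the transition state of the substituted carbon at terminal nitrogen path, 35%, and that at the transition state of the substituted carbon at substituted nitrogen path, 32%, are about the same. Where does each transition state stand along its path? In the calculation, the transition state is early in both paths. The balance between the two new bonds of each path is the next question. The synchronicity at the transition state of the substituted carbon at terminal nitrogen path, 1.00, is larger than that at the transition state of the substituted carbon at substituted nitrogen path, 0.65. Within the pairing of C3 and N4, N2-C6 is further along than N4-C3 at the transition state of the substituted carbon at substituted nitrogen path.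

A final question concerns the two rings themselves, `COC(=O)N1N=NC[C@H]1OC(C)C` and `COC(=O)N1C[C@H](OC(C)C)N=N1`: what does each release? The reaction energy in electronic energy between the separate, relaxed molecules of the two sides at ωB97M-V/def2-TZVP//B3LYP-D3(BJ)/def2-SVP in the gas phase on the substituted carbon at terminal nitrogen path, -29.8 kcal/mol, is higher than that on the substituted carbon at substituted nitrogen path, -32.2 kcal/mol.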